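Here is the step. `[Rh+2:4]<-1<-2<-3<-4([O:2]C(=[O:1])C(C)(C)C)(<-[c]5(C)[c]1([c]4(C)[c]3([c-]52C)C)C)<-[n:3]1c2n(C(C)C)ncc2c(C(Nc2cccnc2)=O)cc1-c1ccs[cH:6]1>>[Rh+2:4]<-1<-2<-3<-45(<-[O:2]=C(C(C)(C)C)[OH:1])(<-[n:3]6c(cc(c7c6n(nc7)C(C)C)C(Nc6cnccc6)=O)-c6[c:6]5scc6)<-[c]5([c-]4([c]3(C)[c]1([c]52C)C)C)C` I begin at the pyridine ring at the far end. Its ring carbon holds the amide nitrogen. The amide carbonyl leads me onto a fused pair of rings, a pyridine and a pyrazole. A pyrazole nitrogen carries an isopropyl group. I walk on to N3, the nitrogen of the fused pyridine. N3 lends its electrons to Rh4. The carbon beside N3 carries a thiophene ring. In that ring, C6 sits next to sulfur and holds H6. Now I stop at the metal and read what else it holds. The ligands on Rh4 at the start include pentamethylcyclopentadienyl and pivalate. At the start C6 touches Rh4, although the drawing gives no bond. The step is a carbon-hydrogen cleavage at rhodium in which a bound carboxylate takes the hydrogen. As drawn, Rh4-C6 and H6-O1 form, and C6-H6 breaks. A neural network potential named OrbMol v2 supplied the energies and geometries.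

The forecaster saw the drawing, the type of step and a note on the start, and no number. It read a cationic rhodium centre under an electron-rich ring cap, held by N3, with the pivalate on O2 and O1 free to act as an internal base. It took the contact between C6 and the metal as a pre-organised, near-agostic start, with the costly opening of the chelate and the approach of the thiophene largely paid, and it looked for a barrier below that of a chelated resting state. It judged the hydrogen on C6, beside sulfur, relatively acidic and the new metal-carbon bond strong, and it counted pivalate as a fairly strong base, though the isopropyl group and the crowded cap had to add a little strain as the metallacycle closed. It thought the strong metal-carbon bond offset the loss of the anionic carboxylate donor, with pivalic acid staying on the metal through its carbonyl oxygen, and this pointed to a mildly downhill step. For the saddle point it pictured a concerted, fairly central proton transfer, with the metal-carbon bond almost formed and the carbon-hydrogen bond clearly stretched but short of full transfer.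

Now the calculation. This is a single step of the cycle, from a complex treated as already formed. Opening the carboxylate chelate comes before this step and is not in the barrier. OrbMol v2 was fitted to ωB97M-V/def2-TZVPD; a small network trained at this level on like steps corrected the electronic energies. The complex is a singly charged cation, computed without a counterion. The measure is gas-phase electronic energy, from the first minimum. I read a 5.9 kcal/mol barrier. One initial conformer lies behind the barrier. For the barrier the guess was 10.5 kcal/mol, 4.6 kcal/mol too high. The second minimum sits 10.8 kcal/mol below the first. The forecast of -4.0 kcal/mol for the end minus the start was 6.8 kcal/mol too high. From there I face a return barrier of 16.7 kcal/mol. Zero-point energy is not part of the electronic energies, while a hydrogen moves in this step.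

Next I turn to the geometry. I take the forming metal-carbon bond first. Rh4-C6 stands at 2.22 Å at the transition state, against 2.51 Å before the step and 2.02 Å after the step. For Rh4-C6 at the saddle the guess was 2.20 Å, 0.02 Å too short. Then I follow the breaking bond. Before the step C6-H6 is 1.09 Å, at the transition state 1.30 Å. For C6-H6 at the transition state the forecast came to 1.33 Å, 0.03 Å too long. I check where the hydrogen lands. H6-O1 is 1.32 Å at the saddle and 0.98 Å after the step. The angle C6-H6-O1 is 174° at the transition state. Last, I look at the frame around the metal. Rh4-O2 runs from 2.06 Å through 2.11 Å at the saddle to 2.17 Å. The angle O2-Rh4-C6 measures 93° at the transition state. The angle N3-Rh4-C6 moves from 76° in the transition state to 77° after the step.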